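Two bonds have to be made in `COC/[CH:4]=[N+:5]1\CCC(=O)[N-:2]1.C[CH:3]=[O:6]>>COC[C@@H:4]1[N:5]2CCC(=O)[N:2]2[O:6][C@H:3]1C`: C4-C3 forms, and N2-O6 forms. The drawing has no bond that breaks outright. C4-N5 drops to a single bond, and C3-O6 drops to a single bond. The positive charge on N5 and the negative charge on N2 are gone in the drawn product.

The step drawn here, read from left to right, is a 1,3-dipolar cycloaddition of an azomethine imine to a carbonyl group.

This way round is one of two ways in which these two partners could add; calculation alone does not settle which way such partners take in an experiment.

The saddle point taken up here has the exo shape. How high does it stand, and how many numbers can be quoted for this one saddle point?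

The first answer needs a convention: unless something else is named, an energy here is an electronic energy at ωB97M-V/def2-TZVP on geometries from B3LYP-D3(BJ)/def2-SVP in the gas phase and a barrier is counted from the separated molecules. On that footing the calculation gives a barrier that comes to 19.6 kcal/mol above the separated molecules, in electronic energy at ωB97M-V/def2-TZVP//B3LYP-D3(BJ)/def2-SVP in the gas phase.

What happens once vibrations enter the count? Zero-point energy is the vibrational energy that a molecule keeps even at absolute zero. With this term included, the saddle point stands at a barrier that comes to 21.9 kcal/mol above the separated molecules, in electronic energy with zero-point energy at ωB97M-V/def2-TZVP//B3LYP-D3(BJ)/def2-SVP in the gas phase.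

What does enthalpy make of the same structures? The answer is a barrier that comes to 20.8 kcal/mol above the separated molecules, in enthalpy at ωB97M-V/def2-TZVP//B3LYP-D3(BJ)/def2-SVP in the gas phase.

Free energy comes next, and it has several forms. The harmonic treatment brings a barrier that comes to 35.0 kcal/mol above the separated molecules, in free energy (harmonic, 1 atm) at ωB97M-V/def2-TZVP//B3LYP-D3(BJ)/def2-SVP in the gas phase. Treating the low modes after Grimme brings a barrier that comes to 35.2 kcal/mol above the separated molecules, in free energy (low modes after Grimme, 1 atm) at ωB97M-V/def2-TZVP//B3LYP-D3(BJ)/def2-SVP in the gas phase.

What does the standard state do? The harmonic treatment now stands at a barrier that comes to 33.1 kcal/mol above the separated molecules, in free energy (harmonic, 1 M) at ωB97M-V/def2-TZVP//B3LYP-D3(BJ)/def2-SVP in the gas phase. The treatment after Grimme stands at a barrier that comes to 33.3 kcal/mol above the separated molecules, in free energy (low modes after Grimme, 1 M) at ωB97M-V/def2-TZVP//B3LYP-D3(BJ)/def2-SVP in the gas phase.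

The geometry's own level gives this ladder as shifts. At B3LYP-D3(BJ)/def2-SVP in the gas phase, electronic energy with zero-point energy in place of electronic energy raises the barrier, counted from the separated molecules, by 2.3 kcal/mol, and at B3LYP-D3(BJ)/def2-SVP in the gas phase, enthalpy in place of electronic energy raises the barrier, counted from the separated molecules, by 1.2 kcal/mol. At the top of the ladder, at B3LYP-D3(BJ)/def2-SVP in the gas phase, free energy (low modes after Grimme, 1 M) in place of electronic energy raises the barrier, counted from the separated molecules, by 13.7 kcal/mol.

What do other levels make of the same structures? Keeping the structures of the saddle point and of the minima on both sides as B3LYP-D3(BJ)/def2-SVP gave them, the barrier in electronic energy above the separated molecules in the gas phase is 17.3 kcal/mol at B3LYP-D3(BJ)/def2-SVP, 16.2 kcal/mol at B3LYP-D3(BJ)/6-31G(d), 20.5 kcal/mol at M06-2X/6-311+G(d,p), 17.3 kcal/mol at ωB97X-D/def2-SVP and 19.6 kcal/mol at ωB97M-V/def2-TZVP.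

Taken one by one, with B3LYP-D3(BJ)/def2-SVP as the reference, B3LYP-D3(BJ)/6-31G(d)//B3LYP-D3(BJ)/def2-SVP gives a barrier, counted from the separated molecules, that is 1.1 kcal/mol lower, in electronic energy in the gas phase. The next comparison is this: with B3LYP-D3(BJ)/def2-SVP as the reference, M06-2X/6-311+G(d,p)//B3LYP-D3(BJ)/def2-SVP gives a barrier, counted from the separated molecules, that is 3.2 kcal/mol higher, in electronic energy in the gas phase. The third runs as follows: from B3LYP-D3(BJ)/def2-SVP to ωB97X-D/def2-SVP//B3LYP-D3(BJ)/def2-SVP the barrier, counted from the separated molecules, moves by 0.0 kcal/mol: the two values count as about the same; both barriers are in electronic energy in the gas phase.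

What does a surrounding continuum do to the climb? At B3LYP-D3(BJ)/def2-SVP, in electronic energy, a conductor-like polarizable continuum model of toluene in place of the gas phase raises the barrier, counted from the separated molecules, by 2.0 kcal/mol, and at B3LYP-D3(BJ)/def2-SVP, in electronic energy, the SMD (solvation model based on density) continuum model of toluene in place of the gas phase raises the barrier, counted from the separated molecules, by 2.2 kcal/mol. Next, at B3LYP-D3(BJ)/def2-SVP, in electronic energy, a conductor-like polarizable continuum model of acetonitrile in place of the gas phase raises the barrier, counted from the separated molecules, by 3.7 kcal/mol, and at B3LYP-D3(BJ)/def2-SVP, in electronic energy, the SMD (solvation model based on density) continuum model of acetonitrile in place of the gas phase raises the barrier, counted from the separated molecules, by 3.2 kcal/mol.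

Where does the step lead? The path closes on a reaction energy of 15.7 kcal/mol between the minima at the two ends of the path, in electronic energy at ωB97M-V/def2-TZVP//B3LYP-D3(BJ)/def2-SVP in the gas phase. The calculation also reaches a reaction energy of 23.9 kcal/mol between the minima at the two ends of the path, in electronic energy at B3LYP-D3(BJ)/def2-SVP in the gas phase.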